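Question: for the ring closure `[H]/N=[C:9](\[N:2]=[CH:8]/C)[NH:5]N>>[H]/N=[C:9]1\[N-:2][C@H:8](C)[N@@H+:5]1N`, follow the reaction along its computed path and say where the transition state lies and how high the barrier is.

Answer. The starting structure `[H]/N=[C:9](\[N:2]=[CH:8]/C)[NH:5]N` is an open chain built around the carbon C9. This carbon carries three nitrogen atoms. One is an imine nitrogen with a hydrogen, joined to C9 by a double bond, and it keeps that place in the product as drawn. The next is N2, which is singly bonded to C9 and doubly bonded to C8. The carbon C8 bears one hydrogen and a methyl group. The remaining one is N5, which bears one hydrogen and an amino group. N5 and C8 have no bond between them in the reactant, yet both hang on the same short chain through C9 and N2.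

In the product `[H]/N=[C:9]1\[N-:2][C@H:8](C)[N@@H+:5]1N` that gap is closed. The bond N5-C8 forms, and with it a ring of four atoms: C9, N2, C8 and N5. As drawn, C8-N2 drops to a single bond. N5 now has four substituents and is drawn with a positive formal charge, while N2 has two ring bonds and is drawn with a negative formal charge. C8 becomes a stereocentre with hydrogen, methyl group and two ring nitrogens on it. The reacting atoms form the same ring of four atoms at the transition state.

Three things are open. How long is the new bond at the two ends of the stretch in which the bonds change? Where on that stretch does the transition state lie? How high is the barrier?

Two conventions come first. For the energies, the level is B3LYP-D3(BJ)/def2-SVP in the gas phase and the energies are given in electronic energy, unless something else is named; a barrier is counted from the minimum at the reactant end of the path. For the bonding, bond orders are Wiberg bond orders in the IAO basis.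

The place to look at the reactant end is the gap between N5 and C8, the two atoms that have to meet across the chain. The calculation gives this starting position: 1% into the stretch of the path in which the bonds change, the electronic energy at B3LYP-D3(BJ)/def2-SVP in the gas phase stands at 24.0 kcal/mol above the minimum at the reactant end of the path; N5-C8 is 2.41 Å long (bond order 0.06).

What to watch next is the same pair of atoms, and the place where their bond reaches the midpoint of its change. According to the calculation, N5-C8 is half changed at 57% of the stretch of the path in which the bonds change.

Where does the top of the path stand on this scale? The calculation finds that the transition state comes at 65% of that stretch, and judged by how far the bond changes have come, the transition state is central. As for the form of the profile, the path runs in one stage.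

How high is that top? On the path itself the calculation gives a barrier of 45.9 kcal/mol in electronic energy above the minimum at the reactant end of the path at B3LYP-D3(BJ)/def2-SVP in the gas phase. A single-point energy on the same geometries gives a barrier of 46.4 kcal/mol in electronic energy above the minimum at the reactant end of the path at ωB97M-V/def2-TZVP//B3LYP-D3(BJ)/def2-SVP in the gas phase.

What remains is the product end, where the four-membered ring is closed and the thing to look at is again the length of the bond between N5 and C8, with the energy of the ring beside it. The calculation places the end of the stretch as follows: 100% into the stretch of the path in which the bonds change, the electronic energy at B3LYP-D3(BJ)/def2-SVP in the gas phase stands at 40.9 kcal/mol above the minimum at the reactant end of the path; N5-C8 is 1.61 Å long (bond order 0.82).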